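On the left of `[N-:8]=[N+:6]=[O:5].CNC(=O)[CH:9]=[CH2:4]>>CNC(=O)[C@@H:9]1[N:8]=[N:6][O:5][CH2:4]1`, C9 carries the carbonyl of an amide group whose nitrogen bears a methyl group, and its double-bond partner C4 is a methylene end with two hydrogens and no substituent. C9 itself has one hydrogen. The other partner is a chain of three atoms: N8 at one end with a negative formal charge, N6 in the middle with a positive formal charge, and O5 at the other end, uncharged. Each link of that chain is drawn as a double bond.

The step drawn here, read from left to right, is a 1,3-dipolar cycloaddition of nitrous oxide to an alkene.

Two bonds form: O5-C4 and N8-C9. Each joins an end of the three-atom chain to an end of the alkene double bond, O5 going to the methylene end and N8 to the carbon with the amide group. O5-N6 drops to a single bond, and C4-C9 drops to a single bond. The formal charges are gone on the right, where the drawn product has a five-membered ring of C4, C9, N8, N6 and O5. The amide group stays on C9, which now has four different neighbours: a hydrogen, the carbonyl carbon, N8 and C4.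

Energies and bond orders enter from here on. Here the level is B3LYP-D3(BJ)/def2-SVP in the gas phase, energies are told in electronic energy and a barrier is measured from the complex of the two partners, save where something else is named. The bond orders are of Wiberg's kind, in the IAO basis.

Where does the transition state lie? The transition state lies at 48% of the stretch of the path in which the bonds change.

How high does it stand? The calculation gives a barrier of 27.3 kcal/mol above the complex of the two partners, in electronic energy at B3LYP-D3(BJ)/def2-SVP in the gas phase. Beside it stands a barrier of 30.7 kcal/mol above the complex of the two partners, in electronic energy at ωB97M-V/def2-TZVP//B3LYP-D3(BJ)/def2-SVP in the gas phase.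

The optimised transition state has the reacting atoms in a ring of five atoms, and it is s-cis: the non-reacting carbonyl group on C9 has its oxygen on the same side of its bond to C9 as the double bond C4-C9.

The atoms to look at are O5 with C4 and N8 with C9. At 49% of the stretch of the path in which the bonds change, the electronic energy at B3LYP-D3(BJ)/def2-SVP in the gas phase is 27.3 kcal/mol above the complex of the two partners, with O5-C4 at 1.99 Å (bond order 0.40), N8-C9 at 2.04 Å (0.43).

How far have the two forming bonds come at the transition state? Early or late is judged here by the bond orders: on average the two forming bonds have come 42% of their way at the transition state (early under 40%, late over 60%), which makes it central; the place on the way, in per cent of the stretch, is a second measure. Along the path the bonds change in one stage.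

Now the same atoms again, O5 with C4 and N8 with C9: at 95% of the stretch of the path in which the bonds change, the electronic energy at B3LYP-D3(BJ)/def2-SVP in the gas phase is 3.5 kcal/mol above the complex of the two partners, with O5-C4 at 1.54 Å (bond order 0.86), N8-C9 at 1.60 Å (0.89).

From the point at 95% of that stretch the energy has 6.8 kcal/mol yet to fall to the minimum at the product end of the path. The step comes out with a reaction energy of -3.3 kcal/mol between the minima at the two ends of the path, in electronic energy at B3LYP-D3(BJ)/def2-SVP in the gas phase.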